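`C[n:9]1[n:4][n:8][c:7](-c2ccc(C3CC3)cc2)[n:6]1`

A methyl group sits on N9 and a phenyl ring bearing a cyclopropyl group at its para position sits on C7 in the reaction `C[n:9]1[n:4][n:8][c:7](-c2ccc(C3CC3)cc2)[n:6]1>>C[N-:9][N+:6]#[C:7]c1ccc(C2CC2)cc1.[N:4]#[N:8]`. As drawn, from left to right, this step is a loss of dinitrogen from a 2,5-disubstituted tetrazole to a nitrile imine.

The reactant is a five-membered ring of four nitrogens and one carbon, and its atoms run N9, N4, N8, C7, N6 around the ring. C7 is the sole ring carbon: within the ring it is bonded to N8 and N6, and outside it to the phenyl ring. N9 is bonded to N4 and N6 within the ring, and outside it to the methyl carbon. N4, N8 and N6 carry no substituent. The two substituted ring atoms are thus separated by N6 on one side and by the pair N4 and N8 on the other. The cyclopropyl group stands on the phenyl ring, para to the carbon attached to C7.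

Two ring bonds break, C7-N8 and N9-N4. They are the two bonds that tie the pair N4 and N8 to the rest of the ring, so the ring opens and that pair parts from it as one unit. No bond of the methyl group, the phenyl ring or the cyclopropyl group changes. What is new in the products is drawn in two triple bonds and a pair of formal charges. In `C[N-:9][N+:6]#[C:7]c1ccc(C2CC2)cc1`, C7 bears the phenyl ring and a triple bond to N6, N6 bears a formal positive charge, and N9 bears the methyl group and a formal negative charge. In `[N:4]#[N:8]`, N4 and N8 are joined by a triple bond.

Barriers from the reactant at its lowest located minimum, in electronic energy, in the gas phase, on geometries optimised at B3LYP-D3(BJ)/def2-SVP. From M06-2X/def2-TZVP to ωB97M-V/def2-TZVP this step's barrier goes from 50.4 kcal/mol to 51.5 kcal/mol: by +1.1 kcal/mol. Of its class 125 steps are computed alike: for them that move has a median of +1.2 kcal/mol, and eight of ten lie between +0.7 kcal/mol and +1.9 kcal/mol: this step lies inside that span. A next step of this class computed alike: its barrier at M06-2X/def2-TZVP plus the class's median, give or take 0.7 kcal/mol, is what to expect at ωB97M-V/def2-TZVP: it held in eight of ten or more of these steps. For this step the sum is 51.6 kcal/mol and the barrier at ωB97M-V/def2-TZVP 51.5 kcal/mol: 0.1 kcal/mol apart, within the allowance.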